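Question: for the step `O[CH-:8][NH+:2]=[CH2:3].C[CH2:7]O>>C[CH:7](O)[CH:8](O)[NH:2][CH3:3]`, how high is the barrier and what does the transition state look like?

The forecaster pictured a concerted group transfer in which one molecule inserts into the carbon-hydrogen bond at C7 of the other. It reasoned that C8 would be the nucleophilic end and that C3 would be the electrophilic end, but for this dipole that is probably the wrong way round. The hydroxyl group on C8 was thought to keep that end nucleophilic, probably mistakenly, since a π donor there tends to push electron density towards C3. The hydroxyl group on C7 should help H7 leave with hydride-like character. The forecaster thought of the event as a hydride transfer to an iminium carbon coupled to carbon-carbon bond formation.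

For the barrier, the forecaster argued that the loss of a high-energy dipole and the gain of two new bonds would supply a large driving force. It reasoned that a price would still be due: the hydrogen would have to travel through a bent geometry, and the two molecules would need a fairly specific orientation. The forecaster judged the height of the barrier by weighing that price against that driving force.

For the shape, the forecaster reasoned that a strongly exothermic step should have a transition state that is not late. It argued that the hydrogen would have to move substantially before the carbon-carbon bond could develop. The forecaster concluded that the transition state would be central, and it guessed a length for C7-H7 and a length for C3-H7 at that point.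

The drawn structures fix the bonds in question: C8-C7 and C3-H7 form, and C7-H7 breaks.

Now the calculation. Partner A is `[CH2:3]=[NH+:2][CH-:8]O`, which bears N2, C3 and C8, and partner B is `C[CH2:7]O`, which bears H7 and C7. The optimised saddle point carries a single imaginary frequency of 1345i cm-1. C7-H7 makes up 54% of the stretching of the three forming and breaking bonds in the imaginary mode, and C3-H7 makes up 46% of the stretching of the three forming and breaking bonds in the imaginary mode. As for the carbon-carbon link, C8-C7 makes up 0% of the stretching of the three forming and breaking bonds in the imaginary mode.

The geometry comes next. The hydrogen starts on C7, with C7-H7 measuring 1.11 Å at the reactant end of the path. The saddle point has C7-H7 measuring 1.47 Å at the transition state. The forecast of 1.28 Å for C7-H7 came out 0.19 Å too short.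

On the receiving side, the optimised structure has C3-H7 measuring 1.37 Å, against C3-H7 measuring 1.11 Å at the product end of the path. The blind forecast of 1.42 Å for C3-H7 at the transition state came out 0.05 Å too long, which counts as a hit. The carbon-carbon link shows C8-C7 measuring 2.54 Å, against C8-C7 measuring 1.55 Å at the product end of the path.

Bond orders are the next measure. The bond orders are of Wiberg's kind, in the IAO basis, at B3LYP-D3(BJ)/def2-SVP. The saddle point shows a C3-H7 bond order of 0.52 at the transition state, a C7-H7 bond order of 0.43 and a C8-C7 bond order of 0.25. Inside partner A, the structure has a C8-N2 bond order of 1.35. C3-H7 has covered 55% of the way to its product bond order, and C7-H7 has covered 54% of the way to its product bond order. For the carbon-carbon link, C8-C7 has covered 27% of the way to its product bond order. The three forming and breaking bonds have made 45% of their change in bond order on average, and the calculation gives a synchronicity of 0.80 at the transition state. The blind forecast that the transition state would be central holds: the saddle point is central. Along the path the bonds change in one stage.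

Energy is the remaining question. Barriers are counted from the separated molecules; unless something else is named they are given in electronic energy, in the gas phase, at ωB97M-V/def2-TZVP//B3LYP-D3(BJ)/def2-SVP. Between the frontier orbitals, the gap from the HOMO of partner A to the LUMO of partner B at B3LYP-D3(BJ)/def2-SVP, 5.3 eV, is smaller than the gap from the HOMO of partner B to the LUMO of partner A at B3LYP-D3(BJ)/def2-SVP, 7.5 eV. On the cost side stands 27.6 kcal/mol of electronic energy to distort partner A into its transition-state shape at B3LYP-D3(BJ)/def2-SVP in the gas phase. Beside it stands 33.9 kcal/mol of electronic energy to distort partner B into its transition-state shape at B3LYP-D3(BJ)/def2-SVP in the gas phase. Against these costs stands an electronic interaction energy of -43.0 kcal/mol between the two distorted partners at the transition state at B3LYP-D3(BJ)/def2-SVP in the gas phase.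

The climb itself comes out first as a barrier in electronic energy above the separated molecules at B3LYP-D3(BJ)/def2-SVP in the gas phase that comes to 18.4 kcal/mol. The reference figure for the step is a barrier in electronic energy above the separated molecules at ωB97M-V/def2-TZVP//B3LYP-D3(BJ)/def2-SVP in the gas phase that comes to 24.1 kcal/mol. The blind forecast of 28.0 kcal/mol for the barrier in electronic energy above the separated molecules at ωB97M-V/def2-TZVP//B3LYP-D3(BJ)/def2-SVP in the gas phase came out 3.9 kcal/mol too high.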